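Let us put on the board what the forecaster could see, and what not. It had the drawn structures, the list of changing bonds and the question; it had no number of the calculation. The reactant is `C=[N:1][C:6](=O)[O:5][C:2](=C)C`, and the products are `C=[N:1][C:2](=C)C` and `O=[C:6]=[O:5]`. In the reactant N1 is bonded to the carbonyl carbon C6, C6 to O5, and O5 to C2, which bears a methyl group and a terminal methylene group. In the product N1 is bonded to C2, and C6 and O5 belong to carbon dioxide. Between these pictures C2-N1 forms, C2-O5 breaks and C6-N1 breaks. At the saddle point the reacting atoms N1, C6, O5 and C2 make a ring of four atoms.

Now the forecast. The forecaster reasoned that a ring of only four reacting atoms would give poor orbital overlap. It reasoned that the receiving carbon is trigonal, so that nitrogen could not attack from the back and would have to come in from the front. The forecaster thought that the nitrogen lone pair would be available for this, and that the methyl group and the double bond on that carbon could support some positive charge as the bond to oxygen loosens, though it was probably mistaken about the double bond, since the empty orbital of a vinyl cation lies at right angles to the π bond. Even with that help, a four-centre loss of carbon dioxide was expected to be costly, and the forecaster committed to a barrier on that ground. For the geometry, the forecaster expected the breaking bond from carbon to oxygen to be stretched and the forming bond from carbon to nitrogen to be long. The forecaster argued that the narrow ring would force these two contacts to about equal length. With both pictured between bonded and non-bonded, the forecaster judged that the transition state would be central.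

The RGD1 data set gives the saddle point and the energies: electronic energies at B3LYP-D3/TZVP in the gas phase, each side as the set optimised it, each molecule on its own. Ours, on the set's geometries, are the bond orders (Wiberg, IAO basis) and the IAO charges, at B3LYP-D3(BJ)/def2-SVP. The set assigned the saddle point to this reaction with a trained classifier, and it reports no path followed from it at a DFT level.

We begin with the geometry around C2, the atom that both contacts share. The optimised saddle point has C2-N1 at 1.86 Å at the transition state. On this forming bond, the forecast of 1.95 Å for C2-N1 is 0.09 Å longer than the calculated value and counts as a hit. Next to it in the ring we find C2-O5 at 1.85 Å. The forecast of 1.95 Å for C2-O5 is 0.10 Å longer than the calculated value and counts as a hit. The third bond of the ring that changes as drawn is the one from nitrogen to the carbonyl carbon, and the structure shows C6-N1 at 1.48 Å.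

Lengths are one reading; bond orders are the other. The Wiberg analysis assigns a bond order of 0.49 for C2-N1 and a bond order of 0.45 for C2-O5. For the carbon dioxide unit it assigns a bond order of 0.86 for C6-N1 and a bond order of 1.29 for C6-O5.

How high does all this stand? For the forward direction the data set has a barrier of 47.4 kcal/mol above the reactant. Against that number, the blind forecast of 62.0 kcal/mol for the barrier lies 14.6 kcal/mol over the calculated value. The two sides differ by a -16.6 kcal/mol reaction energy. The way back carries a reverse barrier of 64.0 kcal/mol above the separate products.

Finally we ask how far each bond has come. At C2, C2-N1 has made 45% of its change in bond order at the transition state, and C2-O5 has made 52% of its change in bond order. For the bond to the carbonyl carbon, C6-N1 has made 19% of its change in bond order. At the transition state, C2-N1 is further along than C6-N1, and at the transition state, C6-N1 is less advanced than C2-O5. The three forming and breaking bonds have made 39% of their change in bond order on average at the transition state. As for where the saddle point stands, the blind forecast that the transition state would be central does not hold: this is an early transition state.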